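Notes on one saddle point, for later use. Bonds to track in `CC(=O)[C@:6]1(C)[CH2:9][CH:7]=[N:2]1>>CC(=O)/[C:6](C)=[N:2]/[CH:7]=[CH2:9]`: C9-C6 breaks, C9-C7 rises to a double bond, N2-C6 rises to a double bond, and C7-N2 drops to a single bond. No bond forms between atoms that start apart. The reactant holds a four-membered ring, and the product is an open chain. C6 carries a methyl group and an acetyl group, and both stay on that carbon in the product. As drawn, from left to right, this step is a four-electron ring opening of a 1-azetine. In the transition state, the acetyl carbonyl is s-trans to the forming N2-C6 double bond.

What do I want from this step? How high is the saddle point, and how many different numbers can fairly be called its barrier? Which kind of energy is being quoted each time, and from which zero does the count begin? Does each correction move the number, and in which direction?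

Convention for these notes: here the level is ωB97M-V/def2-TZVP//B3LYP-D3(BJ)/def2-SVP in the gas phase, energies are told in electronic energy and a barrier is measured from the reactant at its lowest located minimum, save where something else is named.

Start with the bare electronic energy, where the saddle point stands at a barrier of 39.4 kcal/mol above the reactant at its lowest located minimum, in electronic energy at ωB97M-V/def2-TZVP//B3LYP-D3(BJ)/def2-SVP in the gas phase. Next on the ladder comes zero-point energy, and the calculation has a barrier of 37.9 kcal/mol above the reactant at its lowest located minimum, in electronic energy with zero-point energy at ωB97M-V/def2-TZVP//B3LYP-D3(BJ)/def2-SVP in the gas phase. Enthalpy is the following rung, with a barrier of 37.8 kcal/mol above the reactant at its lowest located minimum, in enthalpy at ωB97M-V/def2-TZVP//B3LYP-D3(BJ)/def2-SVP in the gas phase. On the harmonic free energy, the saddle point carries a barrier of 38.2 kcal/mol above the reactant at its lowest located minimum, in free energy (harmonic, 1 atm) at ωB97M-V/def2-TZVP//B3LYP-D3(BJ)/def2-SVP in the gas phase. Handling the low modes after Grimme gives a barrier of 38.0 kcal/mol above the reactant at its lowest located minimum, in free energy (low modes after Grimme, 1 atm) at ωB97M-V/def2-TZVP//B3LYP-D3(BJ)/def2-SVP in the gas phase.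

The standard state comes next on the list. It is the reference concentration or pressure at which each species is taken when its free energy is quoted, a fixed molar concentration for a dissolved species and a fixed pressure for a gas. Moving the harmonic free energy to the molar reference brings a barrier of 38.2 kcal/mol above the reactant at its lowest located minimum, in free energy (harmonic, 1 M) at ωB97M-V/def2-TZVP//B3LYP-D3(BJ)/def2-SVP in the gas phase. The Grimme treatment on that reference has a barrier of 38.0 kcal/mol above the reactant at its lowest located minimum, in free energy (low modes after Grimme, 1 M) at ωB97M-V/def2-TZVP//B3LYP-D3(BJ)/def2-SVP in the gas phase.

The same ladder can also be read as shifts on the geometry-level energies. For enthalpy, the barrier, counted from the reactant at its lowest located minimum, falls by 1.6 kcal/mol when enthalpy takes the place of electronic energy at B3LYP-D3(BJ)/def2-SVP in the gas phase. For the Grimme free energy, the barrier, counted from the reactant at its lowest located minimum, falls by 1.4 kcal/mol when free energy (low modes after Grimme, 1 atm) takes the place of electronic energy at B3LYP-D3(BJ)/def2-SVP in the gas phase.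

Now the zero of the count. Only one molecule reacts here, and every number so far starts from that molecule at its lowest located minimum. The path also has a minimum of its own at the reactant end, and that point is a second place to start. Counted from there, the saddle point carries a barrier of 38.9 kcal/mol above the minimum at the reactant end of the path, in electronic energy at ωB97M-V/def2-TZVP//B3LYP-D3(BJ)/def2-SVP in the gas phase.

Where does the step lead? The ring opening ends with a reaction energy that comes to -4.9 kcal/mol between the minima at the two ends of the path, in electronic energy at ωB97M-V/def2-TZVP//B3LYP-D3(BJ)/def2-SVP in the gas phase. The geometry method has a reaction energy that comes to -10.4 kcal/mol between the minima at the two ends of the path, in electronic energy at B3LYP-D3(BJ)/def2-SVP in the gas phase.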